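`c1ccc([C:4]#[N+:3][S-:7])cc1.CC(C)[C:2]#[C:5]C`

I start with the groups. C4 carries a phenyl group and sits in a triple bond to N3. N3 is bonded to S7. N3 has the formal positive charge and S7 the formal negative one. In the other molecule, C2 and C5 are joined by a triple bond. C2 carries an isopropyl group. C5 carries a methyl group.

I write the reaction down as drawn: `c1ccc([C:4]#[N+:3][S-:7])cc1.CC(C)[C:2]#[C:5]C>>CC(C)[c:2]1[c:4](-c2ccccc2)[n:3][s:7][c:5]1C`.

As drawn, from left to right, this step is a 1,3-dipolar cycloaddition of a nitrile sulfide to an alkyne.

Two bonds form: C4-C2 and S7-C5. The product ring has five atoms. That settles the bookkeeping.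

Now the height of the climb, from the structures alone. The forecaster reasoned that the sulfur end was large and polarisable. It expected a small frontier orbital gap to the alkyne. The two ends of the dipole should then reach the alkyne carbons with little distortion. The isopropyl group on C2 should add some resistance.

Then the energy of the whole step. The forecaster judged the nitrile sulfide a high-energy starting point. Two new sigma bonds and a new ring sextet should outweigh the pi bonding given up.

I need a convention before I commit to any number. Here the level is ωB97M-V/def2-TZVP//B3LYP-D3(BJ)/def2-SVP in the gas phase, energies are told in electronic energy and a barrier is measured from the separated molecules, save where something else is named.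

The calculation finds a barrier that comes to 14.2 kcal/mol above the separated molecules, in electronic energy at ωB97M-V/def2-TZVP//B3LYP-D3(BJ)/def2-SVP in the gas phase.

The blind forecast of 14.0 kcal/mol for the barrier in electronic energy above the separated molecules at ωB97M-V/def2-TZVP//B3LYP-D3(BJ)/def2-SVP in the gas phase lies 0.2 kcal/mol under the calculated value and counts as a hit.

That is one barrier of one saddle point. I go through its other values, one kind of energy at a time. Zero-point energy is the vibrational energy a molecule keeps even at absolute zero. With that term I have a barrier that comes to 15.0 kcal/mol above the separated molecules, in electronic energy with zero-point energy at ωB97M-V/def2-TZVP//B3LYP-D3(BJ)/def2-SVP in the gas phase. Enthalpy comes next, with a barrier that comes to 14.6 kcal/mol above the separated molecules, in enthalpy at ωB97M-V/def2-TZVP//B3LYP-D3(BJ)/def2-SVP in the gas phase. Free energy brings a barrier that comes to 28.0 kcal/mol above the separated molecules, in free energy (harmonic, 1 atm) at ωB97M-V/def2-TZVP//B3LYP-D3(BJ)/def2-SVP in the gas phase. The treatment of low modes gives a barrier that comes to 28.6 kcal/mol above the separated molecules, in free energy (low modes after Grimme, 1 atm) at ωB97M-V/def2-TZVP//B3LYP-D3(BJ)/def2-SVP in the gas phase. I change the standard state and reach a barrier that comes to 26.1 kcal/mol above the separated molecules, in free energy (harmonic, 1 M) at ωB97M-V/def2-TZVP//B3LYP-D3(BJ)/def2-SVP in the gas phase. With the low modes treated as well, I arrive at a barrier that comes to 26.7 kcal/mol above the separated molecules, in free energy (low modes after Grimme, 1 M) at ωB97M-V/def2-TZVP//B3LYP-D3(BJ)/def2-SVP in the gas phase.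

Now I go back to electronic energy and try other levels. Keeping the structures of the saddle point and of the minima on both sides as B3LYP-D3(BJ)/def2-SVP gave them, the barrier in electronic energy above the separated molecules in the gas phase is 10.3 kcal/mol at B3LYP-D3(BJ)/def2-SVP, 15.4 kcal/mol at M06-2X/6-311+G(d,p), 12.3 kcal/mol at PBE0-D3(BJ)/def2-TZVP, 13.9 kcal/mol at ωB97X-D/def2-SVP and 14.2 kcal/mol at ωB97M-V/def2-TZVP. I take the shifts one by one. From B3LYP-D3(BJ)/def2-SVP to ωB97X-D/def2-SVP//B3LYP-D3(BJ)/def2-SVP the barrier, counted from the separated molecules, rises by 3.6 kcal/mol; both barriers are in electronic energy in the gas phase. Here is the next one. From B3LYP-D3(BJ)/def2-SVP to PBE0-D3(BJ)/def2-TZVP//B3LYP-D3(BJ)/def2-SVP the barrier, counted from the separated molecules, rises by 2.0 kcal/mol; both barriers are in electronic energy in the gas phase. One remains. From B3LYP-D3(BJ)/def2-SVP to M06-2X/6-311+G(d,p)//B3LYP-D3(BJ)/def2-SVP the barrier, counted from the separated molecules, rises by 5.1 kcal/mol; both barriers are in electronic energy in the gas phase.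

Last, I ask where the step leads. The path ends with a -73.3 kcal/mol reaction energy between the minima at the two ends of the path, in electronic energy at ωB97M-V/def2-TZVP//B3LYP-D3(BJ)/def2-SVP in the gas phase. The geometry's own level has a -64.2 kcal/mol reaction energy between the minima at the two ends of the path, in electronic energy at B3LYP-D3(BJ)/def2-SVP in the gas phase. The separated species show a -80.5 kcal/mol reaction energy between the separate, relaxed molecules of the two sides, in electronic energy at ωB97M-V/def2-TZVP//B3LYP-D3(BJ)/def2-SVP in the gas phase.

The blind forecast of -78.0 kcal/mol for the reaction energy in electronic energy between the separate, relaxed molecules of the two sides at ωB97M-V/def2-TZVP//B3LYP-D3(BJ)/def2-SVP in the gas phase lies 2.5 kcal/mol over the calculated value.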